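The groups next to the metal appear in this step: `[Au+:1]<-1(<-[C:2](#[C:4]1C)c1cc(-c2nnn(CC(=O)Nc3noc(c3)C)n2)ccc1[NH2:3])<-[P:5](C)(C)C>>[Au:1](<-[P:5](C)(C)C)[C:2]1=[C:4](C)[NH2+:3]c2ccc(cc21)-c1nn(nn1)CC(Nc1noc(c1)C)=O`. The ligands of Au1 at the start include trimethylphosphine, and the other neighbour of the gold atom is the alkyne C2-C4, held side-on, with a methyl group on C4 and an arene carbon on C2. The adjacent arene carbon bears the amino nitrogen N3, and the same arene carries a tetrazole ring, whose side chain runs through an amide to a methyl-substituted isoxazole. What happens here is the closure of a five-membered ring by a neighbouring heteroatom on a gold-bound alkyne. By the drawing, C4-N3 forms while Au1-C4 breaks. In the drawn end form, Au1 is bonded to P5 and C2, the new ring holds C2, C4, N3 and arene carbons, and C4 keeps its methyl group. The structures and energies stem from the neural network potential OrbMol v2. The complex carries one positive charge in all, and no counterion was included. This is one step of the cycle, from a complex taken as already formed. The arene and its tetrazole side chain stay attached throughout the step.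

The forecaster saw the structures, the type of step, the method and a remark on the start, and no number. The forecaster took trimethylphosphine for a strong, compact donor that left the gold cation a somewhat weaker acid than a phosphite-bound metal but stabilised the vinyl gold product well. It reasoned that the metal had to slide toward C2 for C4 to turn electrophilic, with the methyl on C4 and the aryl on C2 both polarising the alkyne. N3 seemed a decent nucleophile, its lone pair partly shared with the ring and slightly weakened by the distant electron-poor tetrazole-bearing substituent. The forecaster judged that the rigid arene held N3 away from C4 and that the alkyne had to bend substantially, which argued for a moderate barrier. It also judged that the product kept a strong gold-carbon bond at C2 and gained a carbon-nitrogen bond, yet that N3 became a charged ammonium without pyrrole-type aromaticity until a proton left, and that the remote amide and heterocycle offered the bare charge little help, which pointed to a modest exothermicity. The saddle point was pictured as early to central, with C4-N3 still well short of full bonding and Au1-C4 stretched most of the way to its nonbonded distance.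

OrbMol v2 approximates ωB97M-V/def2-TZVPD; a small network trained at this level on similar steps corrected its electronic energies. Zero-point energy is left out of the electronic energies. Barriers count from the starting form, as gas-phase electronic energy. The calculated path begins with a climb of 14.3 kcal/mol to the saddle point. The barrier comes from one starting conformer. The guess for the barrier, 15.0 kcal/mol, turned out 0.7 kcal/mol too high. Counted from the start, the final form is 6.6 kcal/mol lower, which leaves a return barrier of 20.9 kcal/mol. The guess for end minus start, -9.0 kcal/mol, was 2.4 kcal/mol too low. C4-N3 is 2.34 Å at the top and 1.52 Å at the finish. For C4-N3 at the transition state the guess stood at 2.05 Å, 0.29 Å too short. Au1-C2 is 2.28 Å at the outset, 2.11 Å at the top and 2.07 Å at the finish, and C2-C4 goes from 1.23 Å through 1.26 Å at the top to 1.33 Å. The angle Au1-C2-C4 is 76° at the outset, 107° at the top and 128° at the finish, and at the top the angle P5-Au1-C2 is 174°, at the finish 178°. Au1-C4 is 2.30 Å at the outset, 2.76 Å at the top and 3.08 Å at the finish. For Au1-C4 at the saddle the forecast was 2.75 Å, 0.01 Å too short.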